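On the diazo side, `COC(=O)[C:6](C)=[N+:1]=[N-:5]` carries two groups on C6, a methyl group and an ester group, and its chain runs from C6 through N1 to N5, which bears no substituent. On the alkyne side, `C[C:7]#[C:4]c1ccco1` has a methyl group on C7 and a furan ring on C4. Each end of the triple bond carries its own group, and each end of the diazo chain can meet either of them.

Which atoms can join? Two bonds form in either direction, and the directions differ in the pairing. On path 1, `COC(=O)[C:6](C)=[N+:1]=[N-:5].C[C:7]#[C:4]c1ccco1>>COC(=O)[C@:6]1(C)[N:1]=[N:5][C:4](c2ccco2)=[C:7]1C`, C6-C7 and N5-C4 form, and the furan ring ends up on the ring carbon bonded to N5. On path 2, `COC(=O)[C:6](C)=[N+:1]=[N-:5].C[C:7]#[C:4]c1ccco1>>COC(=O)[C@@:6]1(C)[N:1]=[N:5][C:7](C)=[C:4]1c1ccco1`, C6-C4 and N5-C7 form, and the furan ring ends up on the ring carbon bonded to C6. Either way a ring of five atoms closes, C6-N1 drops to a single bond, and C4-C7 drops from a triple to a double bond.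

What would one expect from the structures alone? The forecaster reasoned that C6 should be the nucleophilic end of the dipole and N5 the electrophilic end. It reasoned that the furan ring would donate into the triple bond through its oxygen and, mistakenly, that this would pile electron density onto C4, whereas such donation pushes it onto the far carbon, C7. On that mistaken premise, C7 should be the site that best accepts a nucleophile. The forecaster argued that the electronic match would join C6 to C7 and N5 to C4. It also thought that the furan ring on C4 would have to twist or press against the ester group if C6 bonded there. A methyl group on C7 was thought to be the smaller partner for C6. The forecaster expected that path 1 would have the lower barrier.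

Unless something else is named, barriers are counted from the separated molecules and given in electronic energy, in the gas phase, at ωB97M-V/def2-TZVP//B3LYP-D3(BJ)/def2-SVP. On the barriers, the blind forecast that path 1 would have the lower barrier does not hold: the barrier in electronic energy above the separated molecules at ωB97M-V/def2-TZVP//B3LYP-D3(BJ)/def2-SVP in the gas phase on path 2, 18.5 kcal/mol, and that on path 1, 18.8 kcal/mol, are about the same.

What separates the two heights? The barrier in electronic energy above the separated molecules at ωB97M-V/def2-TZVP//B3LYP-D3(BJ)/def2-SVP in the gas phase of path 1 and that of path 2 lie 0.3 kcal/mol apart, which counts as about the same. Path 2 and path 1 lie too close to name a winner.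

What do the two saddle points have in common? Both hold the reacting atoms in a ring of five atoms, and both are s-trans at the carbonyl group on C6. Charges and bond orders come in here: charges are IAO charges and bond orders are Wiberg bond orders in the IAO basis, at B3LYP-D3(BJ)/def2-SVP. As for the position along the path, the transition state is early in both paths. The two paths are about the same in the mean share of their change in bond order that the two forming bonds have made, the charge on C6 and the synchronicity, all at the transition state.

Where do the two transition states part? The place to look is the nitrogen end of the chain, and then the two alkyne carbons. At the nitrogen end, the charge on N5 at the transition state of path 2, -0.08 e, is more negative than that at the transition state of path 1, -0.04 e. For the alkyne carbons, path 2 has C4 with a charge of -0.10 e at the transition state of path 2 and C7 with a charge of -0.01 e. Path 1 has C4 with a charge of -0.11 e at the transition state of path 1 and C7 with a charge of -0.05 e.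

What lies at the end of each path? Path 1 arrives at `COC(=O)[C@]1(C)N=NC(c2ccco2)=C1C`, and path 2 arrives at `COC(=O)[C@@]1(C)N=NC(C)=C1c1ccco1`. The reaction energy in electronic energy between the separate, relaxed molecules of the two sides at ωB97M-V/def2-TZVP//B3LYP-D3(BJ)/def2-SVP in the gas phase on path 1, -50.0 kcal/mol, is higher than that on path 2, -52.5 kcal/mol.

And how do the two barriers stand with the energies taken from the geometry step itself? The barrier in electronic energy above the separated molecules at B3LYP-D3(BJ)/def2-SVP in the gas phase on path 2, 14.6 kcal/mol, and that on path 1, 14.9 kcal/mol, are about the same.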